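Two methoxy oxygens flank the reacting carbon of one molecule, and an ester group and a methoxymethyl group share one alkene carbon of the other: `C[O:2][C:9][O:7]C.COC[C:1](C(=O)OC)=[CH2:8]>>COC[C@@:1]1(C(=O)OC)[C@:9]([O:2]C)([O:7]C)[CH2:8]1`. The step drawn here, read from left to right, is an addition of a singlet carbene to an alkene (cyclopropanation). The molecule on the left is dimethoxycarbene. Its carbene carbon, C9, carries two substituents and no hydrogen, the methoxy groups attached through O2 and O7. Its partner is a methyl acrylate with a methoxymethyl group on the inner alkene carbon. That inner carbon is C1, which bears the methyl ester and the methoxymethyl group and has no hydrogen. C8 is the methylene end of the double bond, with two hydrogens and no other group. The right side holds one molecule, a cyclopropane carrying an ester group. Two bonds are new on this side, both at the carbene carbon: C9-C8 forms and C9-C1 forms. C8-C1 drops to a single bond, and no bond is lost outright. The product has a three-membered ring. Its carbon C9 is the ketal carbon of a cyclopropanone ketal. C1 is a stereocentre as drawn, with four different neighbours: the ester carbon, the methoxymethyl carbon, C9 and C8. Both levels are run on one set of geometries, from B3LYP-D3(BJ)/def2-SVP; by reaction energy is meant the difference between the separate, relaxed molecules of the two sides; the energies are electronic, in the gas phase. At M06-2X/def2-TZVP this step's reaction energy is -40.4 kcal/mol; at ωB97M-V/def2-TZVP it is -38.4 kcal/mol: a shift of +2.0 kcal/mol. Within the class, over 134 counted steps, the median shift is +2.9 kcal/mol, with eight of ten between +2.3 kcal/mol and +3.4 kcal/mol; this step is among those counted and lies under that span. With a further step of this class in hand, the reaction energy at ωB97M-V/def2-TZVP is estimated as the one at M06-2X/def2-TZVP plus 2.9 kcal/mol; 0.6 kcal/mol is the margin, as far as that span reaches from the median; it is the shift's spread that the margin measures: how near either level comes to the true value is another matter. For this step the rule yields -40.4 kcal/mol plus 2.9 kcal/mol, that is -37.5 kcal/mol; the value computed at ωB97M-V/def2-TZVP is -38.4 kcal/mol, 0.9 kcal/mol away, outside the margin.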